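`c1ccc([C:2]#[N+:8][S-:5])cc1.C[C:3]#[C:6]c1ccccn1`

Notes to self on one saddle point. Bonds to make: C2-C3 and S5-C6, in `c1ccc([C:2]#[N+:8][S-:5])cc1.C[C:3]#[C:6]c1ccccn1>>C[c:3]1[c:2](-c2ccccc2)[n:8][s:5][c:6]1-c1ccccn1`. C2-N8 and C3-C6 start as triple bonds and end as bonds of the new ring, and no bond on the drawing breaks outright. Reading the left side: C2 carries the phenyl ring and is triply bonded to N8, which has the formal plus charge, and S5 at the far end has the formal minus charge. In the alkyne, C3 carries the methyl group and C6 carries the pyridine ring, attached through the ring carbon next to nitrogen. The new ring in the product has five members: three carbons, one nitrogen, one sulfur.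

The step drawn here, read from left to right, is a 1,3-dipolar cycloaddition of a nitrile sulfide to an alkyne.

Open questions for this one saddle point: how high is the barrier, how many different numbers can carry that name, and which way does each change of energy kind move it? How far does it travel across levels on the same geometries?

Convention for these notes: energies are given in electronic energy at ωB97M-V/def2-TZVP//B3LYP-D3(BJ)/def2-SVP in the gas phase and a barrier is counted from the separated molecules, unless something else is named. On that footing the step has a barrier that comes to 12.5 kcal/mol in electronic energy above the separated molecules at ωB97M-V/def2-TZVP//B3LYP-D3(BJ)/def2-SVP in the gas phase.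

Now go through the kinds of energy, starting from that bare electronic number. Adding zero-point energy, the step has a barrier that comes to 13.1 kcal/mol in electronic energy with zero-point energy above the separated molecules at ωB97M-V/def2-TZVP//B3LYP-D3(BJ)/def2-SVP in the gas phase. As a shift, the barrier, counted from the separated molecules, moves by 0.6 kcal/mol when electronic energy with zero-point energy takes the place of electronic energy at B3LYP-D3(BJ)/def2-SVP in the gas phase: the two values count as about the same. With enthalpy the calculation has a barrier that comes to 12.8 kcal/mol in enthalpy above the separated molecules at ωB97M-V/def2-TZVP//B3LYP-D3(BJ)/def2-SVP in the gas phase. As a shift, the barrier, counted from the separated molecules, moves by 0.3 kcal/mol when enthalpy takes the place of electronic energy at B3LYP-D3(BJ)/def2-SVP in the gas phase: the two values count as about the same.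

Free energy is the next stop, and the harmonic treatment brings a barrier that comes to 26.0 kcal/mol in free energy (harmonic, 1 atm) above the separated molecules at ωB97M-V/def2-TZVP//B3LYP-D3(BJ)/def2-SVP in the gas phase. Written as a shift, the barrier, counted from the separated molecules, rises by 13.5 kcal/mol when free energy (harmonic, 1 atm) takes the place of electronic energy at B3LYP-D3(BJ)/def2-SVP in the gas phase. Handling the low modes after Grimme brings a barrier that comes to 26.9 kcal/mol in free energy (low modes after Grimme, 1 atm) above the separated molecules at ωB97M-V/def2-TZVP//B3LYP-D3(BJ)/def2-SVP in the gas phase. In shift form, the barrier, counted from the separated molecules, rises by 14.4 kcal/mol when free energy (low modes after Grimme, 1 atm) takes the place of electronic energy at B3LYP-D3(BJ)/def2-SVP in the gas phase.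

The standard state of a free energy for dissolved species is the reference condition it is quoted for, a fixed concentration of each species in place of a fixed pressure of each gas. Changing to that reference, the harmonic treatment brings a barrier that comes to 24.1 kcal/mol in free energy (harmonic, 1 M) above the separated molecules at ωB97M-V/def2-TZVP//B3LYP-D3(BJ)/def2-SVP in the gas phase. The matching shift: the barrier, counted from the separated molecules, rises by 11.6 kcal/mol when free energy (harmonic, 1 M) takes the place of electronic energy at B3LYP-D3(BJ)/def2-SVP in the gas phase. The Grimme treatment brings a barrier that comes to 25.0 kcal/mol in free energy (low modes after Grimme, 1 M) above the separated molecules at ωB97M-V/def2-TZVP//B3LYP-D3(BJ)/def2-SVP in the gas phase. Its shift: the barrier, counted from the separated molecules, rises by 12.5 kcal/mol when free energy (low modes after Grimme, 1 M) takes the place of electronic energy at B3LYP-D3(BJ)/def2-SVP in the gas phase.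

Now keep the structures fixed and change only the method used for the energy. On the geometries optimised at B3LYP-D3(BJ)/def2-SVP, the saddle point's and those of the minima on both sides, the barrier in electronic energy above the separated molecules in the gas phase comes to 7.8 kcal/mol at B3LYP-D3(BJ)/def2-SVP, 18.5 kcal/mol at B3LYP/6-31G(d), 11.0 kcal/mol at B3LYP-D3(BJ)/def2-TZVP, 14.7 kcal/mol at ωB97X-D/6-311+G(d,p) and 12.5 kcal/mol at ωB97M-V/def2-TZVP. Taken one at a time against the geometry's own level, in electronic energy in the gas phase, the change from B3LYP-D3(BJ)/def2-SVP to B3LYP-D3(BJ)/def2-TZVP//B3LYP-D3(BJ)/def2-SVP raises the barrier, counted from the separated molecules, by 3.2 kcal/mol. Next in the same comparison, in electronic energy in the gas phase, the change from B3LYP-D3(BJ)/def2-SVP to ωB97X-D/6-311+G(d,p)//B3LYP-D3(BJ)/def2-SVP raises the barrier, counted from the separated molecules, by 6.9 kcal/mol. Then the one without the dispersion term in its name: in electronic energy in the gas phase, the change from B3LYP-D3(BJ)/def2-SVP to B3LYP/6-31G(d)//B3LYP-D3(BJ)/def2-SVP raises the barrier, counted from the separated molecules, by 10.7 kcal/mol.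

Where the step leads is the remaining entry for these notes. The step has a reaction energy that comes to -65.0 kcal/mol in electronic energy between the minima at the two ends of the path at B3LYP-D3(BJ)/def2-SVP in the gas phase. It has a reaction energy that comes to -74.4 kcal/mol in electronic energy between the minima at the two ends of the path at ωB97M-V/def2-TZVP//B3LYP-D3(BJ)/def2-SVP in the gas phase.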